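`CC(=O)c1ccc([C@:7]2(C(F)(F)F)[CH2:5][C:3](=O)[O:2]2)cc1`

C7 carries a trifluoromethyl group and a phenyl ring with an acetyl group in the para position, and it is bonded to the ring oxygen O2 and to the methylene carbon C5. C3, the other neighbour of C5, is a carbonyl carbon and is bonded to O2. C5 carries two hydrogens and C7 carries none. The reactant, `CC(=O)c1ccc([C@]2(C(F)(F)F)CC(=O)O2)cc1`, therefore contains a four-membered ring with one oxygen and three carbons. The step as drawn is `CC(=O)c1ccc([C@:7]2(C(F)(F)F)[CH2:5][C:3](=O)[O:2]2)cc1>>CC(=O)c1ccc([C:7](C(F)(F)F)=[CH2:5])cc1.O=[C:3]=[O:2]`. The step drawn here, read from left to right, is a loss of carbon dioxide from a beta-lactone ([2+2] cycloreversion to an alkene). Two bonds break, C5-C3 and C7-O2, and the ring is gone in both products. C5-C7 rises to a double bond, which gives the alkene `[CH2:5]=[C:7](c1ccc(C(C)=O)cc1)C(F)(F)F` with the trifluoromethyl group and the acetyl-bearing phenyl ring still on C7. O2-C3 rises to a double bond, which gives `O=[C:3]=[O:2]`, with the carbonyl oxygen on C3 as its second oxygen. The drawings leave open how high the path goes and how the two breaking bonds proceed along it. Bond orders are Wiberg bond orders in the IAO basis and charges are IAO charges. The level is B3LYP-D3(BJ)/def2-SVP in the gas phase and the energies are given in electronic energy, unless something else is named; a barrier is counted from the minimum at the reactant end of the path. The path has a single stage. The two ring bonds to follow are C5-C3 and C7-O2. In the calculation, at 4% of the stretch of the path in which the bonds change the electronic energy at B3LYP-D3(BJ)/def2-SVP in the gas phase is 12.0 kcal/mol above the minimum at the reactant end of the path, with C5-C3 at 1.51 Å (bond order 0.94), C7-O2 at 1.65 Å (0.80). C7 and O2 are the pair that part in one ring bond, C5 and C3 the pair that part in the other. Where does the transition state lie? The transition state comes at 59% of the stretch of the path in which the bonds change, and judged by how far the bond changes have come, the transition state is central. How high is the barrier? Computed values are a 38.2 kcal/mol barrier in electronic energy above the minimum at the reactant end of the path at B3LYP-D3(BJ)/def2-SVP in the gas phase and a 46.3 kcal/mol barrier in electronic energy above the minimum at the reactant end of the path at ωB97M-V/def2-TZVP//B3LYP-D3(BJ)/def2-SVP in the gas phase. Turning to C5-C3 and C7-O2, at 59% of the stretch of the path in which the bonds change the electronic energy at B3LYP-D3(BJ)/def2-SVP in the gas phase is 38.2 kcal/mol above the minimum at the reactant end of the path, with C5-C3 at 1.73 Å (bond order 0.61), C7-O2 at 2.22 Å (0.16). At 59% of that stretch the path is not yet at its end: the energy there lies 53.2 kcal/mol above the minimum at the product end of the path. The step has a reaction energy in electronic energy between the minima at the two ends of the path at B3LYP-D3(BJ)/def2-SVP in the gas phase that comes to -15.0 kcal/mol. Do C7-O2 and C5-C3 change together or one after the other? Along the path C7-O2 changes before C5-C3. Which of the two bonds has come further at the transition state? At the transition state, C7-O2 is further along than C5-C3. And at what points do C7-O2 and C5-C3 each reach the middle of their change? C7-O2 reaches half of its change at 40% of the stretch of the path in which the bonds change, and C5-C3 reaches half of its change at 65% of that stretch.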